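`C1OC12C[O:7][CH2:4]2`

Which bonds have to be made and broken among H4a, H4b, C4 and O7? Read them off the reaction as drawn: `C1OC12C[O:7][CH2:4]2>>C1O[C@@]12C[O+:7]=[C-:4]2.[H][H]`. In this step, as in every member of its class, a hydrogen-hydrogen bond forms, two carbon-hydrogen bonds break and a carbon-oxygen single bond becomes a double bond; the members are steps that start from one molecule, all from two public data sets and recomputed here. Membership goes by the changing bonds and by which of them share an atom, not by what else the molecule bears; the largest member has 8 non-hydrogen atoms.

What is the starting molecule? The reactant `[CH2:4]1[O:7]CC12CO2` is a spiro compound: a three-membered ring of two carbons and one oxygen shares one carbon atom with a four-membered ring of three carbons and O7. Where do the reacting atoms sit? Both heavy ones belong to the four-membered ring. C4 bears H4a and H4b and is bonded to O7 and to the spiro carbon, and O7 has a methylene carbon as its other neighbour. What happens at C4? C4-H4a breaks, C4-H4b breaks, and H4a-H4b forms, so both hydrogen atoms of the new molecule come from one carbon. That new molecule is `[H][H]`. The other product is `[C-:4]1=[O+:7]C[C@]12CO2`. O7-C4 rises to a double bond there, with a formal positive charge on O7, a formal negative charge on C4, and no hydrogen on C4. And at the saddle point? H4a, H4b and C4 form a three-membered ring, and O7 lies outside it.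

The two barriers are taken from the minimum at the reactant end of the path; one level serves throughout, B3LYP-D3(BJ)/def2-SVP in the gas phase, for geometries and harmonic frequencies too; in this class one molecule passes through the saddle point. The zero-point energy is the vibrational energy left at absolute zero; the saddle point's share less the starting point's is added to the electronic barrier. This step's barrier goes from 88.9 kcal/mol in electronic energy to 82.4 kcal/mol with zero-point energy: by -6.5 kcal/mol. 64 of this class's steps give a median correction of -6.6 kcal/mol; their middle four fifths span -7.0 kcal/mol to -6.3 kcal/mol; the step told here lies inside that range. The rule to carry over: electronic barrier less 6.6 kcal/mol gives the barrier with zero-point energy, within 0.4 kcal/mol for at least four in five counted steps. On this step the rule predicts 82.3 kcal/mol, the calculation finds 82.4 kcal/mol, 0.1 kcal/mol away, inside the margin.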